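`CC[S:7]CC1OCCO1.C[C:5](=[O:6])[O:2][OH:4]`

I read the drawing. S7 carries an ethyl group on one side. On the other side it carries a methylene, and that methylene leads to a ring with two oxygen atoms. In the partner, O4 carries H4 and sits on O2. O2 sits on C5. C5 also bears O6 by a double bond, and a methyl group.

I write the reaction out: `CC[S:7]CC1OCCO1.C[C:5](=[O:6])[O:2][OH:4]>>CC[S@:7](CC1OCCO1)=[O:4].C[C:5]([OH:6])=[O:2]`.

Now I commit to the bond list. S7-O4 forms. O4-O2 breaks. O4-H4 breaks. H4-O6 forms. In the acid fragment, O2-C5 rises to a double bond and C5-O6 drops to a single bond. So S7 ends up with O4, and O6 ends up with the former H4.

As drawn, from left to right, this step is an oxidation of a sulfide or thiophene at sulfur by a peracid.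

The barrier is computed for the neutral sulfide and the neutral peracid in the gas phase, so it gives no rate, and this step alone does not show how a sulfide compares with its sulfoxide.

I turn to the forecast made from the structures alone. From the drawing one would expect the lone pairs of S7 to push toward O4. The forecaster pictured O4 as the electrophilic end of a weak oxygen-oxygen bond. The forecaster reasoned that this weak bond and a strongly exothermic reaction should give a low barrier. It expected the heavy atoms to lead: S7 should close on O4 and O4-O2 should stretch first. H4 should stay on O4 through the transition state and move to O6 only afterward. The forecaster concluded that the path would run in two stages through a single saddle point. It also expected that saddle point to be early, because the reaction should be so exothermic and the nucleophile so willing.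

Now I follow the path with the calculation in hand.

The setting, unless another is named: electronic energy, B3LYP-D3(BJ)/def2-SVP, the gas phase, with a barrier measured from the complex of the two partners.

The charges are IAO charges and the bond orders are of Wiberg's kind, in the IAO basis.

I watch S7, O4 and O2 along the way. In the calculation, the point at 26% of the stretch of the path in which the bonds change has an electronic energy at B3LYP-D3(BJ)/def2-SVP in the gas phase of 13.8 kcal/mol above the complex of the two partners, with 2.31 Å for S7-O4 (bond order 0.28), 1.71 Å for H4-O6 (0.12), 1.00 Å for O4-H4 (0.74), 1.68 Å for O4-O2 (0.67).

Where does the transition state lie? The transition state comes at 40% of the stretch of the path in which the bonds change.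

The blind forecast that the transition state would be early holds: the four forming and breaking bonds have made 27% of their change in bond order at the transition state, on average: by that measure (under 40% early, over 60% late) it is early; where it lies on the way, in per cent of the stretch, is another measure.

How high does that point stand? The calculation gives a barrier of 21.3 kcal/mol in electronic energy above the complex of the two partners at ωB97M-V/def2-TZVP//B3LYP-D3(BJ)/def2-SVP in the gas phase. Beside it stands a barrier of 14.9 kcal/mol in electronic energy above the complex of the two partners at B3LYP-D3(BJ)/def2-SVP in the gas phase.

The blind forecast of 11.0 kcal/mol for the barrier in electronic energy above the complex of the two partners at B3LYP-D3(BJ)/def2-SVP in the gas phase turned out 3.9 kcal/mol too low.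

Do the bonds change together or one after the other? The blind forecast that S7-O4 would change before O4-H4 along the path holds: along the path O4-H4 lags behind S7-O4.

I take the heavy atoms next. O4-O2 is half changed at 42% of the stretch of the path in which the bonds change, and S7-O4 is half changed at 54% of that stretch. Then H4: H4-O6 is half changed at 86% of that stretch, and O4-H4 is half changed at 88% of that stretch.

Along the path O4-O2 changes before O4-H4. Along the path H4-O6 and O4-H4 change together.

What shape does the whole path take? The blind forecast that the path would run in two stages does not hold: the path has a single stage.

Now for H4 and its two oxygens, O4 and O6: the point at 100% of the stretch of the path in which the bonds change has an electronic energy at B3LYP-D3(BJ)/def2-SVP in the gas phase of 17.8 kcal/mol below the complex of the two partners, with 1.62 Å for S7-O4 (bond order 1.07), 1.02 Å for H4-O6 (0.66), 1.56 Å for O4-H4 (0.19), 2.33 Å for O4-O2 (0.02).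

The point at 100% of that stretch is not the path's end: its energy stands 21.5 kcal/mol above the minimum at the product end of the path.

The calculation closes on a reaction energy that comes to -39.3 kcal/mol in electronic energy between the minima at the two ends of the path at B3LYP-D3(BJ)/def2-SVP in the gas phase. The def2-SVP basis is too small for the bonds of oxidised sulfur. B3LYP-D3(BJ)/def2-SVP puts this step's reaction energy too high: on the same geometries ωB97M-V/def2-TZVP gives -51.0 kcal/mol.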